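Which bonds have to be made and broken in `CCC(=O)[N-:8][N+:6](C)=[CH2:9].CS[C:5]#[C:1]C>>CCC(=O)[N:8]1[N:6](C)[CH2:9][C:1](C)=[C:5]1SC`?

As drawn, from left to right, this step is a 1,3-dipolar cycloaddition of an azomethine imine to an alkyne.

Two bonds have to be made: C9-C1 and N8-C5. In the drawing no bond breaks outright. C9-N6 drops to a single bond, and C1-C5 drops to a double bond.

Now the two molecules. The first, `[CH2:9]=[N+:6](C)[N-:8]C(=O)CC`, carries a positive charge on N6 and a negative charge on N8. N6 holds a methyl group and is double-bonded to C9, a methylene carbon. N8 holds a propanoyl group, joined through its carbonyl carbon. C9, N6 and N8 make a chain of three atoms, and the ends of that chain, C9 and N8, are the atoms that take up the alkyne carbons. The second molecule, `C[C:1]#[C:5]SC`, is an alkyne with one group on each carbon: C5 bears a methylthio group, joined through sulfur, and C1 bears a methyl group. In the product, `CCC(=O)[N:8]1[C:5](SC)=[C:1](C)[CH2:9][N:6]1C`, the atoms N8, N6, C9, C1 and C5 make up a five-membered ring, and the drawn charges on N6 and N8 are gone.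

Every structure stays as optimised in the gas phase; a solvent model changes the energy alone; the barriers told here are electronic energies, all at B3LYP-D3(BJ)/def2-SVP; every barrier is taken from the separated molecules. This step's barrier stands at 8.3 kcal/mol in the gas phase and at 9.4 kcal/mol in a conductor-like polarizable continuum model of acetonitrile; the shift with the change of medium is +1.1 kcal/mol. Taking the 187 counted steps of the class together, the barrier shifts by a median of +3.1 kcal/mol, in eight of ten steps by +1.7 kcal/mol to +5.7 kcal/mol; this step is one of the counted; it lies below that span. If a further step of this class is in question, to get the barrier in the conductor-like model of acetonitrile, add 3.1 kcal/mol to the one in the gas phase; the margin that goes with the estimate is 2.6 kcal/mol, the farthest that the span runs from its median; that margin is on the change of medium alone; at 2.6 kcal/mol the margin is over half of the median's 3.1 kcal/mol: the rule says which way the barrier shifts rather than how far. Worked through for this step, 8.3 kcal/mol plus 3.1 kcal/mol equals 11.4 kcal/mol, while the conductor-like model of acetonitrile gives 9.4 kcal/mol, and that leaves 2.0 kcal/mol, inside the margin; without the 3.1 kcal/mol of the rule the gap is 1.1 kcal/mol, the smaller of the two: here the 3.1 kcal/mol takes the estimate further off; a step past the span's end nearer the median may still be inside the margin, which goes by the longer side.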